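Let us start with what the two paths share. On the board we have diazomethane, `[CH2:8]=[N+:7]=[N-:3]`, and the alkene `[CH2:4]=[C:5](C)CO`. We mark the atoms we care about: C8, N7 and N3 run along diazomethane, and C4 and C5 are the two alkene carbons. C4 is a plain methylene end, and C5 carries a methyl group and a hydroxymethyl group. However the molecules meet, the two ends of diazomethane, C8 and N3, bond to the two alkene carbons, and a ring of five atoms closes. C8-N7 drops to a single bond, and the alkene bond between C4 and C5 drops to a single bond. Both products are drawn with a double bond between N3 and N7.

The fork lies in who pairs with whom. On one path, `[CH2:8]=[N+:7]=[N-:3].C[C:5](CO)=[CH2:4]>>C[C@:5]1(CO)[N:3]=[N:7][CH2:8][CH2:4]1`, C8-C4 forms and N3-C5 forms. This is the substituted carbon at nitrogen path, and its product is `C[C@@:5]1(CO)[CH2:4][CH2:8][N:7]=[N:3]1`. Let us walk round that ring: C5, N3, N7, C8, C4, and back to C5. C8 and C4 are neighbours there, two methylene carbons side by side. On the other path, `[CH2:8]=[N+:7]=[N-:3].C[C:5](CO)=[CH2:4]>>C[C@@:5]1(CO)[CH2:8][N:7]=[N:3][CH2:4]1`, C8-C5 forms and N3-C4 forms. This is the substituted carbon at carbon path, and its product is `C[C:5]1(CO)[CH2:8][N:7]=[N:3][CH2:4]1`. Walking round again, we meet C5, C8, N7, N3, C4, and back to C5. Now C5 stands between the two methylene carbons, and each nitrogen is bonded to one of them.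

Same atoms, two pairings. Let us write down what is open. How far have the new bonds come at each transition state? Do the two new bonds of a path move evenly? How high does each barrier come out, and how do the two products compare?

We need a yardstick for the bonds: by bond order is meant the Wiberg bond order in the IAO basis, at B3LYP-D3(BJ)/def2-SVP. Take the substituted carbon at nitrogen path. Its transition state has the reacting atoms in a ring of five atoms. In the calculation, C8-C4 stands at 35% of its change in bond order at the transition state of the substituted carbon at nitrogen path, and N3-C5 stands at 27% of its change in bond order. Averaging the pair, the two forming bonds have made 31% of their change in bond order on average.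

Now we go to the other pairing, whose transition state also has the reacting atoms in a ring of five atoms. Here the optimised structure gives this: C8-C5 stands at 35% of its change in bond order at the transition state of the substituted carbon at carbon path, and N3-C4 stands at 31% of its change in bond order. For the pair, the two forming bonds have made 33% of their change in bond order on average.

That brings us to the heights. The level is ωB97M-V/def2-TZVP//B3LYP-D3(BJ)/def2-SVP in the gas phase and the energies are given in electronic energy, unless something else is named; a barrier is counted from the separated molecules. Setting the two paths side by side, the barrier in electronic energy above the separated molecules at ωB97M-V/def2-TZVP//B3LYP-D3(BJ)/def2-SVP in the gas phase on the substituted carbon at carbon path, 18.2 kcal/mol, and that on the substituted carbon at nitrogen path, 17.3 kcal/mol, are about the same. We write the gap on the board: the barrier in electronic energy above the separated molecules at ωB97M-V/def2-TZVP//B3LYP-D3(BJ)/def2-SVP in the gas phase of the substituted carbon at nitrogen path and that of the substituted carbon at carbon path lie 0.9 kcal/mol apart, which counts as about the same. On the fork itself, the substituted carbon at nitrogen path and the substituted carbon at carbon path lie too close to name a winner.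

Let us look at the two transition states once more. Where do they stand along their paths? The transition state is early in both paths, and the mean share of their change in bond order that the two forming bonds have made at the transition state of the substituted carbon at carbon path, 33%, and that at the transition state of the substituted carbon at nitrogen path, 31%, are about the same. How evenly do the new bonds move? The synchronicity at the transition state of the substituted carbon at carbon path, 0.93, is larger than that at the transition state of the substituted carbon at nitrogen path, 0.86. Looking at one pair of bonds again, at the transition state of the substituted carbon at carbon path, C8-C5 and N3-C4 are about equally far along.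

We still owe the board the two products. The reaction energy in electronic energy between the separate, relaxed molecules of the two sides at ωB97M-V/def2-TZVP//B3LYP-D3(BJ)/def2-SVP in the gas phase on the substituted carbon at carbon path, -37.9 kcal/mol, is higher than that on the substituted carbon at nitrogen path, -41.8 kcal/mol.

One last line goes up beside the barriers. The barrier in electronic energy above the separated molecules at B3LYP-D3(BJ)/def2-SVP in the gas phase on the substituted carbon at carbon path, 14.4 kcal/mol, is higher than that on the substituted carbon at nitrogen path, 13.0 kcal/mol.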